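Question: for the exchange `C[C:2](C)(N)[C:6]#N.N[NH:9][CH:7]=O>>C[C:2](C)(N)[CH:7]=O.N#[C:6][NH:9]N`, how high is the barrier, how long are the two bonds at C2 at the saddle point, and where between the two sides does the transition state stand?

The forecaster's first thought was that an uncatalysed four-centre swap of two sigma bonds should be very costly. It reasoned that nothing in the gas phase would steady a charge. The forecaster argued that C2, which bears four substituents, would have to take on an almost five-coordinate shape. It thought that the bond from C2 to the cyano carbon would be a strong one to give up, and that the amide-type bond at N9 would be strengthened by conjugation that should be lost at the saddle point. Some relief was expected from the amino group on C2, which could support positive character there, and the forecaster thought that the two pi systems could take up electrons from N9 and C2. Even with that relief, a very high barrier was expected. The forecaster reasoned that the two sides should be close to balanced in energy, so the transition state should be central. Both bonds at C2 were expected to be strongly stretched. The forecaster thought that the help from the amino group would let the breaking bond open widely, and that the forming bond should be the shorter of the two but long all the same.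

As drawn, the reactants are `C[C:2](C)(N)[C:6]#N` and `N[NH:9][CH:7]=O`, and the products are `C[C:2](C)(N)[CH:7]=O` and `N#[C:6][NH:9]N`. C2-C7 forms and C6-N9 forms, while C2-C6 breaks and N9-C7 breaks. The four reacting atoms make a ring of four atoms at the transition state.

The RGD1 data set reports no path followed from this saddle point at a DFT level; it assigned the saddle point to this reaction with a trained classifier. The saddle point and the energies are the set's: electronic energies at B3LYP-D3/TZVP in the gas phase, each side as the set optimised it, each molecule on its own. Ours, at B3LYP-D3(BJ)/def2-SVP on the set's geometries, are the bond orders (Wiberg, IAO basis) and the IAO charges.

The geometry comes before the energies. For the forming bond at the quaternary carbon, the optimised saddle point has C2-C7 at 2.41 Å at the transition state. The forecast of 2.00 Å for C2-C7 was 0.41 Å too short. Its breaking neighbour appears as C2-C6 at 2.30 Å. On this second distance: the forecast of 2.20 Å for C2-C6 was 0.10 Å too short, which counts as a hit. The two bonds at nitrogen complete the ring, with C6-N9 at 1.43 Å and N9-C7 at 1.58 Å.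

The bond orders say how far each bond has changed in this one picture. Among the forming pair, the bond order of C2-C7 at the transition state, 0.26, is smaller than that of C6-N9, 0.92. Among the breaking pair, the bond order of N9-C7 at the transition state, 0.74, is larger than that of C2-C6, 0.27. In shares of the change, C2-C7 stands at 28% of its change in bond order at the transition state, and C6-N9 stands at 78% of its change in bond order. For the other two, C2-C6 stands at 73% of its change in bond order, and N9-C7 stands at 41% of its change in bond order. Across the ring, on average the four forming and breaking bonds stand at 55% of their change in bond order, and the calculation assigns a synchronicity of 0.75 at the transition state. As to where the saddle point stands between the two sides, the blind forecast that the transition state would be central holds: this is a central transition state.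

Now the energies. The exchange has a reaction energy that comes to 21.1 kcal/mol. At this level, with each molecule on its own, that is more uphill than the near balance that the forecaster expected. For the back reaction there is a reverse barrier above the separate products that comes to 76.3 kcal/mol. In the forward direction the computed result is a 97.4 kcal/mol barrier above the separate reactants. The blind forecast of 90.0 kcal/mol for the barrier was 7.4 kcal/mol too low.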